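`C[N+:5]([B-:3](F)(F)[CH2:8][CH:7]=[CH2:4])=[C:6](C)C`

One group tells these two molecules apart: on N5 the methyl member carries a methyl group, and the cyclopropyl member carries a cyclopropyl group. Everything else is identical. Here is the methyl member as a labelled reaction: `C[N+:5]([B-:3](F)(F)[CH2:8][CH:7]=[CH2:4])=[C:6](C)C>>C[N:5]([B:3](F)F)[C:6](C)(C)[CH2:4][CH:7]=[CH2:8]`. Here is the cyclopropyl member: `C[C:6](C)=[N+:5](C1CC1)[B-:3](F)(F)[CH2:8][CH:7]=[CH2:4]>>C[C:6](C)([CH2:4][CH:7]=[CH2:8])[N:5](C1CC1)[B:3](F)F`.

Read the drawing with me. What happens to the atoms? C4, the far end of the carbon-carbon double bond, reaches over to C6, and C4-C6 forms. At the other end of the chain, C8-B3 breaks. Between them, C7-C8 rises to a double bond and C4-C7 drops to a single bond, while N5-C6 drops to a single bond. The reacting atoms form a ring of six atoms, a chair at the transition state.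

Now, where does the change sit? N5 stands in that ring, bonded to C6, which gains a bond, and to B3, which loses one. The varied group is therefore next to both atoms, on neither the forming bond nor the breaking bond.

What does this do to the barrier? For the energies, the level is ωB97M-V/def2-TZVP//B3LYP-D3(BJ)/def2-SVP in the gas phase, the energies are given in electronic energy and a barrier is counted from the reactant at its lowest located minimum, unless something else is named. In the calculation, from the methyl member to the cyclopropyl member the barrier in electronic energy above the reactant at its lowest located minimum at ωB97M-V/def2-TZVP//B3LYP-D3(BJ)/def2-SVP in the gas phase goes down by 1.2 kcal/mol, from 14.8 kcal/mol to 13.6 kcal/mol.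

Now look at each transition state. Throughout, the charges are IAO charges and the bond orders are of Wiberg's kind, in the IAO basis, at B3LYP-D3(BJ)/def2-SVP. Where on the path does each saddle point stand? The transition state is central in both members.

Start with the bond that forms: how far has C4-C6 come in each member? Then the bond that breaks: how far has C8-B3 gone? And what charges sit on C4, C8, B3 and C6? Here, the two members are about the same in the share of its change in bond order that C4-C6 has made, the share of its change in bond order that C8-B3 has made, the charge on C4, the charge on C8, the charge on B3 and the charge on C6, all at the transition state.

Where does the step end? In each product, C6 carries two methyl groups and the new chain, and N5 holds B3 with its two fluorines. For that end point, the reaction energy in electronic energy between the reactant and the product, each at its lowest located minimum at ωB97M-V/def2-TZVP//B3LYP-D3(BJ)/def2-SVP in the gas phase for the methyl member, -14.8 kcal/mol, is higher than that for the cyclopropyl member, -16.5 kcal/mol.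

Finally, take the method that produced the geometries: the barrier in electronic energy above the reactant at its lowest located minimum at B3LYP-D3(BJ)/def2-SVP in the gas phase for the methyl member, 11.4 kcal/mol, is higher than that for the cyclopropyl member, 10.0 kcal/mol.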